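On the left of the drawing, a sulfur carrying a methyl group and an oxygen sits on a carbon that bears two methyl groups and a fluorinated phenyl ring: `C[S@:8](=[O:6])[C@@:4](C)(c1ccc(F)cc1)[CH3:1]>>C[S:8][OH:6].C[C:4](c1ccc(F)cc1)=[CH2:1]`. As drawn, from left to right, this step is a sulfoxide syn elimination.

In the reactant, S8 has three partners: a methyl group, O6, drawn with a double bond, and C4. C4 has four partners: S8, the phenyl ring with its fluorine para to C4, an unlabelled methyl group, and C1. C1 is a methyl carbon, and H1 is one of its three hydrogens. The sulfur is drawn as a stereocentre. The right side has two separate molecules. One is methanesulfenic acid: S8 with its methyl group and a single bond to O6, and O6 carrying the former H1. The other is an alkene with C4 and C1 as its two doubly bonded carbons; C1 is a methylene end, and C4 bears the methyl group and the ring. H1 passes from C1 to O6: H1-O6 is the new bond, and H1-C1 is lost. C4-S8 breaks, and this cut separates the two molecules. C1-C4 rises to a double bond.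

The comparison is of electronic energies in the gas phase; the geometries come from B3LYP-D3(BJ)/def2-SVP and stay the same at both levels; reaction energies are differences between the separate, relaxed molecules of the two sides. This step's reaction energy is 2.5 kcal/mol at B3LYP/def2-SVP and 12.7 kcal/mol at B3LYP-D3(BJ)/def2-SVP: the reaction energy shifts by +10.2 kcal/mol. Among the 87 steps counted for this class, the shift has a median of +7.5 kcal/mol, eight of ten from +6.2 kcal/mol to +11.4 kcal/mol; this step is among those counted and lies inside that span. For a further step in this class, its reaction energy at B3LYP/def2-SVP plus 7.5 kcal/mol stands for the one at B3LYP-D3(BJ)/def2-SVP, with a margin of 3.9 kcal/mol (how far that span reaches from its median); such a margin covers the move from one level to the other and says nothing of the error left at the second. For this step the rule yields 2.5 kcal/mol plus 7.5 kcal/mol, that is 10.0 kcal/mol; at B3LYP-D3(BJ)/def2-SVP the calculation gives 12.7 kcal/mol; the difference, 2.7 kcal/mol, is inside the margin.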